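`O=[C:4]=[C:9](Cl)Cl.c1cc([C:5]#[CH:8])co1`

Two new bonds have to be made in this step, C9-C8 and C4-C5, and no bond is drawn as breaking outright: `O=[C:4]=[C:9](Cl)Cl.c1cc([C:5]#[CH:8])co1>>O=[C:4]1[C:9](Cl)(Cl)[CH:8]=[C:5]1c1ccoc1`. The atoms C4 and C9 come from the ketene `O=[C:4]=[C:9](Cl)Cl`, and C5 and C8 come from the alkyne `[CH:8]#[C:5]c1ccoc1`. In the drawn structures, C4 carries the oxygen, C9 carries the two chlorine atoms, C5 carries the furan ring and C8 carries a hydrogen. C9-C4 drops to a single bond, while C5-C8 goes from the triple bond of the alkyne to the double bond of the product. The product `O=C1C(c2ccoc2)=CC1(Cl)Cl` holds a four-membered ring.

The step drawn here, read from left to right, is a [2+2] cycloaddition of a ketene with an alkyne to a cyclobutenone.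

How high is the barrier of this step? From which starting point is it counted, how far does the figure move with the level of theory, and what does the medium do to it? To begin with a common convention, here the level is ωB97M-V/def2-TZVP//B3LYP-D3(BJ)/def2-SVP in the gas phase, energies are told in electronic energy and a barrier is measured from the separated molecules, save where something else is named. The calculation gives a barrier that comes to 20.1 kcal/mol above the separated molecules, in electronic energy at ωB97M-V/def2-TZVP//B3LYP-D3(BJ)/def2-SVP in the gas phase.

The two partners can also meet in a complex, the minimum at the reactant end of the path, and that minimum offers a second zero. Counted from there, the step has a barrier that comes to 24.7 kcal/mol above the complex of the two partners, in electronic energy at ωB97M-V/def2-TZVP//B3LYP-D3(BJ)/def2-SVP in the gas phase. The distance between the two zeros can also be read at the level of the geometries. Counted from the complex of the two partners the barrier in electronic energy at B3LYP-D3(BJ)/def2-SVP in the gas phase is 6.7 kcal/mol higher than counted from the separated molecules. One caution: in a basis of this size each partner borrows the other's basis functions once the two are close, which lowers the complex and the transition state by a few kcal/mol against the separated molecules (basis-set superposition).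

Now the level of theory, with the structures held fixed. One set of structures, the saddle point and the minima on both sides as optimised at B3LYP-D3(BJ)/def2-SVP, gives a barrier in electronic energy above the separated molecules in the gas phase of 13.9 kcal/mol at B3LYP-D3(BJ)/def2-SVP, 20.5 kcal/mol at M06-2X/def2-TZVP, 12.7 kcal/mol at PBE0-D3(BJ)/def2-TZVP, 18.1 kcal/mol at ωB97X-D/def2-SVP and 20.1 kcal/mol at ωB97M-V/def2-TZVP. Each of these figures can be set against the level of the geometries. Taking the levels in turn, in electronic energy in the gas phase, the change from B3LYP-D3(BJ)/def2-SVP to M06-2X/def2-TZVP//B3LYP-D3(BJ)/def2-SVP raises the barrier, counted from the separated molecules, by 6.6 kcal/mol. Next, in electronic energy in the gas phase, the change from B3LYP-D3(BJ)/def2-SVP to ωB97X-D/def2-SVP//B3LYP-D3(BJ)/def2-SVP raises the barrier, counted from the separated molecules, by 4.2 kcal/mol. In the opposite direction, in electronic energy in the gas phase, the change from B3LYP-D3(BJ)/def2-SVP to PBE0-D3(BJ)/def2-TZVP//B3LYP-D3(BJ)/def2-SVP lowers the barrier, counted from the separated molecules, by 1.2 kcal/mol.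

Last comes the medium. Two solvents and two continuum models make four cases. For the first solvent, going from the gas phase to a conductor-like polarizable continuum model of toluene at B3LYP-D3(BJ)/def2-SVP, in electronic energy, lowers the barrier, counted from the separated molecules, by 1.3 kcal/mol, while going from the gas phase to the SMD (solvation model based on density) continuum model of toluene at B3LYP-D3(BJ)/def2-SVP, in electronic energy, lowers the barrier, counted from the separated molecules, by 1.6 kcal/mol. For the second solvent, going from the gas phase to a conductor-like polarizable continuum model of acetonitrile at B3LYP-D3(BJ)/def2-SVP, in electronic energy, lowers the barrier, counted from the separated molecules, by 2.6 kcal/mol, while going from the gas phase to the SMD (solvation model based on density) continuum model of acetonitrile at B3LYP-D3(BJ)/def2-SVP, in electronic energy, lowers the barrier, counted from the separated molecules, by 3.2 kcal/mol.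

Where does the step lead once the ring has closed? The computed path has a reaction energy that comes to -52.8 kcal/mol between the minima at the two ends of the path, in electronic energy at B3LYP-D3(BJ)/def2-SVP in the gas phase. The calculation yields a reaction energy that comes to -52.3 kcal/mol between the minima at the two ends of the path, in electronic energy at ωB97M-V/def2-TZVP//B3LYP-D3(BJ)/def2-SVP in the gas phase.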